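`CO[c:5]1o[cH:6][cH:9][cH:3]1.FC(F)[CH:2]=[O:4]>>CO[C@:5]12O[C@H:6]([CH:9]=[CH:3]1)[C@H:2](C(F)F)[O:4]2`

`CO[c:5]1o[cH:6][cH:9][cH:3]1.C1COC([CH:2]=[O:4])O1>>CO[C@:5]12O[C@H:6]([CH:9]=[CH:3]1)[C@H:2](C1OCCO1)[O:4]2`

Taken from left to right as drawn, each of the two reactions is a hetero-Diels-Alder reaction of a diene with a heterodienophile.

The difluoromethyl member and the 1,3-dioxolan-2-yl member differ in one group, the one on C2 of the aldehyde: a difluoromethyl group in the first, a 1,3-dioxolan-2-yl group in the second. The left-hand side of each reaction holds two molecules: that aldehyde, with its double bond C2-O4, and a furan ring with a methoxy group on C5. The right-hand side holds one bicyclic molecule. Two bonds form, C6-C2 and C5-O4, and they bridge the furan ring between C5 and C6 with the C2 and O4 atoms of the aldehyde. A ring of six atoms closes through C5, C3, C9, C6, C2 and O4. C2-O4, C6-C9 and C3-C5 each drops to a single bond, and C9-C3 rises to a double bond. C5 ends up with three oxygens on it: the methoxy oxygen, the ring oxygen and O4. The changed group sits on C2 on both sides, so it stands directly on an atom whose bonds change. On the right-hand side, that atom is bonded to both C6 and O4.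

Which member has the lower, that is the more negative, reaction energy is said only for differences above 1.0 kcal/mol; right-hand side less left-hand side, taken between the separate, relaxed molecules of the two sides: that is either member's reaction energy; the four reaction energies are electronic energies, computed for the gas phase; the four numbers rest on the structures optimised at B3LYP-D3(BJ)/def2-SVP.

For the reaction energy at B3LYP-D3(BJ)/def2-SVP the calculation returns -8.4 kcal/mol for the difluoromethyl member and -6.8 kcal/mol for the 1,3-dioxolan-2-yl member; the difference comes to 1.6 kcal/mol, and the lower value belongs to the difluoromethyl member.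

At B3LYP-D3(BJ)/def2-TZVP the difluoromethyl member shows a reaction energy of -2.8 kcal/mol, the 1,3-dioxolan-2-yl member one of -0.3 kcal/mol; the two differ by 2.5 kcal/mol, with the difluoromethyl member the lower.

Run the 1,3-dioxolan-2-yl member's reaction forwards and the difluoromethyl member's backwards, on paper: the energy of that exchange is the 1,3-dioxolan-2-yl member's reaction energy less the difluoromethyl member's.

The difluoromethyl member's reaction energy shifts by +5.6 kcal/mol between B3LYP-D3(BJ)/def2-SVP and B3LYP-D3(BJ)/def2-TZVP; the 1,3-dioxolan-2-yl member's shifts by +6.5 kcal/mol; that takes the difference from +1.6 kcal/mol to +2.5 kcal/mol: a change of 0.9 kcal/mol.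

Within the class (1,499 counted pairs from 1,358 reactions), the median sizes are 7.2 kcal/mol for the shift of a reaction energy and 0.5 kcal/mol for the change of a difference; in eight pairs out of ten the change stays at 1.1 kcal/mol or less; a lower member can be named at B3LYP-D3(BJ)/def2-SVP in 1,075 pairs: at B3LYP-D3(BJ)/def2-TZVP the same member is lower in 990, the other in 3, and the call is too close in 82; the pairs counted for the class include this pair.

For one more pair from the class, the difference at B3LYP-D3(BJ)/def2-SVP is kept as the estimate at B3LYP-D3(BJ)/def2-TZVP, with 1.1 kcal/mol either way covering eight cases out of ten; the ranking is kept in 990 of 1,075 ranked pairs; for a single reaction energy the median shift is 7.2 kcal/mol: at least twice a difference's 0.5 kcal/mol; whether either level is right in itself, these counts do not say.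

This pair: a change of 0.9 kcal/mol in the difference, within the 1.1 kcal/mol that covers eight pairs in ten; the difluoromethyl member stays the lower member, at B3LYP-D3(BJ)/def2-SVP and at B3LYP-D3(BJ)/def2-TZVP.

How often such an estimate holds was counted on some computed cases of the class; for further cases it may hold less often.

The reaction energies are better taken from ωB97M-V/def2-TZVP, which on the same geometries gives -12.2 kcal/mol for the difluoromethyl member and -10.0 kcal/mol for the 1,3-dioxolan-2-yl member.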